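`C[N+:4](=[CH2:7])[C-:2](C#N)[C:3](CC#N)=[O:9]>>C[N:4]1[CH2:7][O:9][C:3](CC#N)=[C:2]1C#N`

`C[N+:4](=[CH2:7])[C-:2](C#N)[CH:3]=[O:9]>>C[N:4]1[CH2:7][O:9][CH:3]=[C:2]1C#N`

The pair shown is made of two reactions of a single class: each time, from left to right as drawn, a ring closure of an acyl azomethine ylide to a 4-oxazoline.

In the cyanomethyl member and in the hydrogen member alike, the left-hand side is an open chain of five labelled atoms, C7, N4, C2, C3 and O9 in that sequence, with a methyl group on N4 and a cyano group on C2. Its formal charges are a positive one on N4 and a negative one on C2. The right-hand side of each reaction is a five-membered ring of N4, C7, O9, C3 and C2, in which the chain ends C7 and O9 are joined. That new bond, C7-O9, between the methylene carbon and the oxygen, is the one bond that the left-hand side does not have. The carbon-nitrogen double bond N4-C7 drops to a single bond, and the carbon-oxygen double bond C3-O9 drops to a single bond. C2-C3 rises to a double bond. The formal charges on N4 and C2 are gone. One group is changed from one reaction to the other: C3 bears a cyanomethyl group in the cyanomethyl member and a hydrogen atom in the hydrogen member. C3 is one of the atoms whose bonds change; the group stands directly on it on both sides.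

Right-hand side less left-hand side, taken between the reactant and the product, each at its lowest located minimum: that is either member's reaction energy; lower means more negative or less positive, and a lower member is named only where the two differ by more than 1.0 kcal/mol; at neither level is a structure relaxed again: reactants and products stand as optimised at B3LYP-D3(BJ)/def2-SVP; what is compared throughout is the electronic reaction energy in the gas phase.

At B3LYP-D3(BJ)/def2-SVP, -0.4 kcal/mol is computed as the reaction energy of the cyanomethyl member, -0.3 kcal/mol as that of the hydrogen member, 0.1 kcal/mol from each other: no lower member is named.

The reaction energies at ωB97M-V/def2-TZVP are -5.8 kcal/mol (the cyanomethyl member) and -7.3 kcal/mol (the hydrogen member): the hydrogen member is lower in reaction energy by 1.5 kcal/mol.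

The hydrogen member's reaction energy less the cyanomethyl member's equals the energy of an exchange on paper, in which the hydrogen member's reaction runs forwards and the cyanomethyl member's backwards.

The step from B3LYP-D3(BJ)/def2-SVP to ωB97M-V/def2-TZVP changes the reaction energy of the cyanomethyl member by -5.4 kcal/mol and that of the hydrogen member by -7.0 kcal/mol; with its sign, the difference is +0.1 kcal/mol before and -1.5 kcal/mol after the change, 1.6 kcal/mol apart.

Within the class (30 counted pairs from 33 reactions), the median shift of a reaction energy is 6.4 kcal/mol in size, the median change of a difference 0.7 kcal/mol; eight in ten differences change by 1.1 kcal/mol or less; a lower member is named at B3LYP-D3(BJ)/def2-SVP in 23 pairs; at ωB97M-V/def2-TZVP that member stays lower in 17, gives way in none, and the call is too close in 6; the pairs counted for the class include this pair.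

For one more pair from the class, estimate the difference at ωB97M-V/def2-TZVP by the one at B3LYP-D3(BJ)/def2-SVP; eight times out of ten the two lie within 1.1 kcal/mol; of the 23 ranked pairs the ranking survives in 17; one reaction energy alone shifts by 6.4 kcal/mol in the median, at least double the 0.7 kcal/mol of a difference; what is measured is the change of level, not the error of either level.

In this pair the difference changes by 1.6 kcal/mol, outside the rule's 1.1 kcal/mol; the call is too close at B3LYP-D3(BJ)/def2-SVP; at ωB97M-V/def2-TZVP the lower reaction energy belongs to the hydrogen member.

How often such an estimate holds was counted on some computed cases of the class; for further cases it may hold less often.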